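`CC(=O)O/[CH:3]=[CH:8]/[CH:7]=[CH2:4].C[N:9]=[O:2]>>CC(=O)O[C@H:3]1[CH:8]=[CH:7][CH2:4][N:9](C)[O:2]1`

`[CH2:4]=[CH:7][CH:8]=[CH2:3].C[N:9]=[O:2]>>C[N:9]1[CH2:4][CH:7]=[CH:8][CH2:3][O:2]1`

Each of the two reactions drawn here, read from left to right, is a hetero-Diels-Alder reaction of a diene with a heterodienophile.

Both reactions use the same dienophile, nitrosomethane, whose N9 carries a methyl group and is double-bonded to O2. The diene in each is a chain of four carbons, C4, C7, C8 and C3, with double bonds drawn at C4-C7 and C8-C3 and a single bond at C7-C8. In the hydrogen member this diene is butadiene; in the acetoxy member it is butadiene with an acetoxy group on one terminal carbon, and C8-C3 is drawn with trans geometry. Two bonds form in each reaction, C4-N9 and C3-O2, and these join the ends of the diene to the two atoms of the nitroso group. No bond breaks outright: C4-C7, C8-C3 and N9-O2 each drop to a single bond, and C7-C8 rises to a double bond. The one group that is changed stands on C3, an atom that receives a new bond: an acetoxy group, bound through its ester oxygen, in the acetoxy member, and a hydrogen atom in the hydrogen member. Each product is a six-membered ring of N9, C4, C7, C8, C3 and O2, with the methyl group still on N9. In the product of the acetoxy member, C3 is a stereocentre that bears two oxygen atoms.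

Either member's barrier starts from the separated molecules; at 1.0 kcal/mol or less a gap counts as too close to call; the level and the medium stay the same throughout: B3LYP-D3(BJ)/def2-SVP, in the gas phase; no structure is optimised anew for the other kind of energy: geometries and harmonic frequencies are those of B3LYP-D3(BJ)/def2-SVP; zero-point-corrected means that the zero-point energy of the harmonic vibrations is added to the electronic energy.

In electronic energy one finds a barrier of 3.1 kcal/mol for the acetoxy member and of 4.5 kcal/mol for the hydrogen member; between the two lies a gap of 1.4 kcal/mol, the acetoxy member being the lower.

For the acetoxy member the barrier in the zero-point-corrected energy is 5.6 kcal/mol, for the hydrogen member it is 7.2 kcal/mol; between the two lies a gap of 1.6 kcal/mol, the acetoxy member being the lower.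

The barriers move by +2.5 kcal/mol for the acetoxy member and by +2.7 kcal/mol for the hydrogen member between electronic energy and the zero-point-corrected energy; the gap, the hydrogen member's barrier less the acetoxy member's, goes from +1.4 kcal/mol to +1.6 kcal/mol: a move of 0.2 kcal/mol.

Across 509 counted pairs of 516 reactions in this class, barriers move by 2.1 kcal/mol in the median, gaps by 0.2 kcal/mol, each taken without its sign; in eight of ten pairs the gap moves by 0.4 kcal/mol at most; counted over the 357 pairs whose gap is called in electronic energy: the same order in the zero-point-corrected energy in 344, the other order in none, too close to call in 13; this pair is among those counted.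

Should a further pair of this class come up, the gap in the zero-point-corrected energy is estimated as the gap in electronic energy, plus or minus 0.4 kcal/mol in eight cases of ten; a single barrier is another matter: its median move, 2.1 kcal/mol, is at least twice the gap's, 0.2 kcal/mol; the 0.4 kcal/mol comes from the spread of the gaps' moves and holds nothing of the error of the harmonic treatment.

With 0.2 kcal/mol, the move of this pair's gap lies within the 0.4 kcal/mol that eight of ten keep; and the order stands: the lower barrier is the acetoxy member's in electronic energy and in the zero-point-corrected energy.

How often such an estimate holds was counted on some computed cases of the class; for further cases it may hold less often.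

Outside that comparison, on the same geometries, the more reliable ωB97M-V/def2-TZVP gives electronic barriers of 12.6 kcal/mol for the acetoxy member and 13.8 kcal/mol for the hydrogen member.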